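The question is how high the barrier of this step stands at each level of theory when the structures stay the same.

The first molecule, `O=C1CC[N+:4](=[CH2:2])[N-:6]1`, is a five-membered ring in which the positively charged N4 carries the methylene end C2 through a double bond, while the negatively charged N6 sits next to the ring carbonyl group. The second molecule, `CO/[CH:5]=[CH:7]/C`, has a carbon-carbon double bond between C5 and C7, with a methoxy group on C5 and a methyl group on C7. The product as drawn is `CO[C@@H:5]1[CH2:2][N:4]2CCC(=O)[N:6]2[C@H:7]1C`.

Reading across the two sides, C2-C5 and N6-C7 form, and a new five-membered ring closes through C2, N4, N6, C7 and C5. C2-N4 drops to a single bond, and C5-C7 drops to a single bond.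

As drawn, from left to right, this step is a 1,3-dipolar cycloaddition of an azomethine imine to an alkene.

The saddle point, which has the endo shape, and the minima on both sides were optimised at B3LYP-D3(BJ)/def2-SVP. Every other level is a single point on those geometries. Three questions are open. How high is the barrier at the geometry's own level? What does each of the other levels give? How far does each of them stand from the geometry's own level?

The level is B3LYP-D3(BJ)/def2-SVP in the gas phase, the energies are given in electronic energy and a barrier is counted from the separated molecules, unless something else is named.

The geometry's own level assigns the step an 11.4 kcal/mol barrier above the separated molecules, in electronic energy at B3LYP-D3(BJ)/def2-SVP in the gas phase. A second basis set brings a 10.7 kcal/mol barrier above the separated molecules, in electronic energy at B3LYP-D3(BJ)/6-31G(d)//B3LYP-D3(BJ)/def2-SVP in the gas phase. A third basis set brings a 16.5 kcal/mol barrier above the separated molecules, in electronic energy at B3LYP-D3(BJ)/def2-TZVP//B3LYP-D3(BJ)/def2-SVP in the gas phase. Turning to another functional, the calculation arrives at a 12.3 kcal/mol barrier above the separated molecules, in electronic energy at M06-2X/6-31G(d)//B3LYP-D3(BJ)/def2-SVP in the gas phase. A third functional closes the row with a 16.2 kcal/mol barrier above the separated molecules, in electronic energy at ωB97M-V/def2-TZVP//B3LYP-D3(BJ)/def2-SVP in the gas phase.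

Now the reaction energies, in the same order of levels. The geometry's own level assigns the step a -39.9 kcal/mol reaction energy between the separate, relaxed molecules of the two sides, in electronic energy at B3LYP-D3(BJ)/def2-SVP in the gas phase. The second entry is a -39.1 kcal/mol reaction energy between the separate, relaxed molecules of the two sides, in electronic energy at B3LYP-D3(BJ)/6-31G(d)//B3LYP-D3(BJ)/def2-SVP in the gas phase. The third entry is a -31.7 kcal/mol reaction energy between the separate, relaxed molecules of the two sides, in electronic energy at B3LYP-D3(BJ)/def2-TZVP//B3LYP-D3(BJ)/def2-SVP in the gas phase. The fourth entry is a -45.7 kcal/mol reaction energy between the separate, relaxed molecules of the two sides, in electronic energy at M06-2X/6-31G(d)//B3LYP-D3(BJ)/def2-SVP in the gas phase. The row ends with a -42.9 kcal/mol reaction energy between the separate, relaxed molecules of the two sides, in electronic energy at ωB97M-V/def2-TZVP//B3LYP-D3(BJ)/def2-SVP in the gas phase.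

That leaves the third question, the distance of each barrier from the geometry's own level, taken once more in the same order.

Set against B3LYP-D3(BJ)/def2-SVP, B3LYP-D3(BJ)/6-31G(d)//B3LYP-D3(BJ)/def2-SVP moves the barrier, counted from the separated molecules, by 0.7 kcal/mol: the two values count as about the same; both barriers are in electronic energy in the gas phase.

For the third basis set, set against B3LYP-D3(BJ)/def2-SVP, B3LYP-D3(BJ)/def2-TZVP//B3LYP-D3(BJ)/def2-SVP raises the barrier, counted from the separated molecules, by 5.1 kcal/mol; both barriers are in electronic energy in the gas phase.

Among the other functionals, the first case is this: set against B3LYP-D3(BJ)/def2-SVP, M06-2X/6-31G(d)//B3LYP-D3(BJ)/def2-SVP moves the barrier, counted from the separated molecules, by 0.9 kcal/mol: the two values count as about the same; both barriers are in electronic energy in the gas phase.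

The last case is the final level of the row: set against B3LYP-D3(BJ)/def2-SVP, ωB97M-V/def2-TZVP//B3LYP-D3(BJ)/def2-SVP raises the barrier, counted from the separated molecules, by 4.8 kcal/mol; both barriers are in electronic energy in the gas phase. Endo and exo go by the alkene's methyl group here, and not by its ether group.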